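On the board we have `CS[C:1]([O:7][CH2:3][CH3:5])=[S:9]>>[CH2:5]=[CH2:3].CS[C:1](=[O:7])[SH:9]`. The reactant side as drawn is one molecule: a thiocarbonyl carbon that carries a methylthio group, an ethoxy group and the doubly bonded sulfur. A hydrogen of the ethyl group's methyl end goes over to that sulfur and ethene leaves: H5-S9 forms, while H5-C5 and C3-O7 break. The reacting atoms make a ring of six at the transition state. We keep in mind that where the path ends, the product molecules lie side by side in one complex.

In e, and in the order reactant end of the path, transition state, product end, the named atoms bear these IAO charges, at B3LYP-D3(BJ)/def2-SVP: H5 0.15, 0.17, 0.11; C5 -0.39, -0.41, -0.28; C3 -0.03, -0.06, -0.28; O7 -0.30, -0.42, -0.41; C1 0.00, 0.09, 0.13; S9 -0.19, -0.18, 0.00.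

O7 is the oxygen of the ethoxy group, the bridge between the methylene carbon C3 and the central carbon C1, and the calculation finds that among the named atoms O7 has become more negative by 0.12 e on the way to the transition state, more than any other. Of the whole shift in charge on the named atoms the larger part lies after the transition state.

Again reactant end, transition state, product end of the path: the Wiberg orders (IAO basis, at B3LYP-D3(BJ)/def2-SVP) of the bonds that change: H5-S9 0.00, 0.34, 0.95; H5-C5 0.95, 0.57, 0.01; C3-O7 0.89, 0.32, 0.00; C5-C3 1.03, 1.37, 2.01; O7-C1 1.14, 1.52, 1.78; C1-S9 1.62, 1.29, 1.06.

C3-O7 is the bond that ties the ethyl group to the oxygen, and H5-S9 is the new link between the methyl hydrogen and the thiocarbonyl sulfur; by the computed orders, of the bonds that form or break, C3-O7, which breaks, has come furthest at the transition state, 65% of its change in bond order, and H5-S9, which forms, least, 36%. H5-S9 makes up 50% of the stretching of the three forming and breaking bonds in the transition state's imaginary mode (622i cm-1): the largest share.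

Two of the changing bonds end at O7, one to the departing ethyl carbon and one to the carbon that ends up as a carbonyl in the drawn product. Added up over the changing bonds that end at one atom, the Wiberg orders at the reactant end of the path, at the transition state and at the product end come to: O7 (C3-O7 and O7-C1): 2.03, 1.84, 1.78, at the transition state neither lowest nor highest by as much as 0.10.

For the whole passage through the ring, from the ethyl xanthate ester to ethene and the dithiocarbonic acid ester with its new sulfur-hydrogen bond, we arrive at a barrier in electronic energy above the reactant at its lowest located minimum at M06-2X/def2-TZVP//B3LYP-D3(BJ)/def2-SVP in the gas phase that comes to 47.3 kcal/mol.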